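The bonds to make and break, by atom label, all come off the drawing: `O=C1CC[N+:6](=[CH2:2])[N-:3]1.CC(=O)OCC[C:4]#[CH:5]>>CC(=O)OCC[C:4]1=[CH:5][CH2:2][N:6]2CCC(=O)[N:3]21`. As drawn, from left to right, this step is a 1,3-dipolar cycloaddition of an azomethine imine to an alkyne. Two bonds form: C2-C5 and N3-C4. Nothing is severed outright, but C2-N6 drops to a single bond, and C5-C4 is a triple bond on the left and a double bond on the right.

Left side, the azomethine imine: a five-membered ring made of N3, N6, two adjacent methylene carbons and a carbonyl carbon. N6 carries the formal positive charge. Its neighbours are N3, a ring methylene and, through a double bond, C2, a methylene carbon outside the ring. N3 carries the formal negative charge and has two neighbours, N6 and the carbonyl carbon.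

Left side, the alkyne: it is terminal. C5 bears one hydrogen. C4 bears a two-carbon chain that ends at the oxygen of an acetate ester.

Right side: a single neutral molecule with two fused five-membered rings, and the bond between the two nitrogens is shared by both. The new ring is made of N3, N6, C2, C5 and C4. The end of the alkyne that bears hydrogen is bonded to the methylene carbon C2, and the end that bears the chain is bonded to the anionic nitrogen of the left side, N3. C2 is now a ring methylene between N6 and C5. N3 has three neighbours: N6, the carbonyl carbon and C4.

A reaction energy is the difference between the separate, relaxed molecules of the two sides; the geometries come from B3LYP-D3(BJ)/def2-SVP and stay the same at both levels; electronic energies in the gas phase are used throughout. At B3LYP-D3(BJ)/def2-SVP this step's reaction energy is -65.2 kcal/mol; at ωB97M-V/def2-TZVP it is -61.5 kcal/mol; the shift is +3.7 kcal/mol. Over 448 counted steps of this class, the shift has a median of +1.9 kcal/mol, eight of ten from +0.8 kcal/mol to +3.0 kcal/mol; among those counted, this step lies over that span. On a further step of the class, add 1.9 kcal/mol to its reaction energy at B3LYP-D3(BJ)/def2-SVP to estimate the one at ωB97M-V/def2-TZVP, give or take 1.1 kcal/mol, as far as that span reaches from the median; such a margin covers the move from one level to the other and says nothing of the error left at the second; a margin of more than half the median (1.1 kcal/mol on 1.9 kcal/mol) leaves the sign of the shift settled in eight cases of ten and its size open between +0.8 kcal/mol and +3.0 kcal/mol: what carries over is which way, not how far. On this step: -65.2 kcal/mol plus 1.9 kcal/mol gives -63.3 kcal/mol; at ωB97M-V/def2-TZVP the calculation gives -61.5 kcal/mol; the two values lie 1.8 kcal/mol apart, outside the margin; if the 1.9 kcal/mol is left out, the gap comes to 3.7 kcal/mol.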